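`[CH:6]#[N+:9][O-:2].CS(=O)(=O)/[N:7]=[CH:8]/C`

The ring of reacting atoms at the saddle point has five members, C6, N7, C8, O2 and N9, and they come from two molecules: `[CH:6]#[N+:9][O-:2].CS(=O)(=O)/[N:7]=[CH:8]/C>>CS(=O)(=O)[N:7]1[CH:6]=[N:9][O:2][C@@H:8]1C`.

The step drawn here, read from left to right, is a 1,3-dipolar cycloaddition of a nitrile oxide to an imine.

What does the nitrile oxide bring to that ring? It is `[CH:6]#[N+:9][O-:2]`, an open chain of three heavy atoms, C6, N9 and O2. C6 carries one hydrogen and a triple bond to N9. N9 has a formal positive charge. O2 is joined to N9 by a single bond, has a formal negative charge and carries no other group. The hydrogen on C6 is the only substituent on this partner.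

What does the imine bring? It is `CS(=O)(=O)/[N:7]=[CH:8]/C`, and its reacting atoms are the two ends of the double bond between N7 and C8. C8 bears a methyl group and a hydrogen. N7 bears a methylsulfonyl group, so the sulfur atom, with its two oxygens and its own methyl group, stands directly next to a reacting atom.

Which atoms pair up? C6 of the nitrile oxide meets N7 of the imine, and O2 meets C8. Two bonds form: C6-N7 and O2-C8. The drawn structures mark no bond as breaking. C6-N9 drops to a double bond, and N7-C8 drops to a single bond. N9-O2 is drawn as a single bond on both sides of the arrow.

What stands at the end of the arrow? The product is `CS(=O)(=O)[N:7]1[CH:6]=[N:9][O:2][C@@H:8]1C`. Its ring runs from O2 to N9, on to C6, on to N7, on to C8 and back to O2. The formal charges on N9 and O2 are gone as drawn. C6 still carries its hydrogen, now with a double bond to N9 and a single bond to N7. N7 still carries the methylsulfonyl group and now has three single bonds, to sulfur, C6 and C8. C8 still carries its methyl group and hydrogen, now with O2 and N7 as its two other neighbours, and it is drawn with a defined configuration.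

How far along the path do the two new bonds stand at the saddle point, and where does this step stand among its like?

At B3LYP-D3(BJ)/def2-SVP in the gas phase: electronic energies, counted from the complex of the two partners; a bond's progress is the share made of its change in Wiberg bond order between the path's two ends. 18.6 kcal/mol up to the saddle point, -26.6 kcal/mol from end to end of the path. The saddle point in numbers: C6-N7 2.08 Å (bond order 0.33) and O2-C8 2.16 Å (bond order 0.28). At the saddle point the two forming bonds have come 31% of their way on the mean; its class, 35 steps computed alike, has a median of 24%, with eight of ten from 20% to 27%: this step lies over the upper end of that span. Up to a reaction energy of -33.2 kcal/mol, their median, these steps make up the more downhill half, with saddle points at a median of 23%; the other half at 25%: in this class the bonds have come less far at the saddle points of the more downhill steps; this step is of the less downhill half. Its class beside two others computed alike, in the order of their median reaction energies; each gives that median and the median of how far the bonds have come at the saddle points: a gas-phase four-centre addition of a single alcohol molecule across the two carbons of a ketene, 30 steps: -38.7 kcal/mol, 46%; this step's class, 35 steps: -33.2 kcal/mol, 24%; a loss of carbon dioxide from a 1,3,4-oxathiazol-2-one to a nitrile sulfide, 201 steps: +8.4 kcal/mol, 62%. A next step of this step's class has 4 points to allow for around the class's median: eight of ten or more of its steps keep within that; less far the more downhill that next step is.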